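A: Take the step as drawn, `C/[CH:5]=[CH:8]/[CH2:2][SiH:3](C)C>>C[C@@H:5]([CH:8]=[CH2:2])[SiH:3](C)C`. On the left, Si3 carries one hydrogen and two methyl groups and sits on the methylene carbon C2. Next to C2 stands C8, double-bonded to C5, and C5 bears a methyl group.

B: And on the right?

A: Si3 sits on C5, which keeps its methyl group and its hydrogen. C8 and C2 now make up a terminal vinyl group on C5.

A: The step drawn here, read from left to right, is a 1,3-silyl shift of an allylsilane.

B: Which bonds change, then?

A: Si3-C5 forms and Si3-C2 breaks. C2-C8 rises to a double bond, and C8-C5 drops to a single bond.

B: That much the drawing tells us. What stays open is how high the saddle point of this step lies, and whether the answer changes with the kind of energy quoted. By how much does it change, and in which direction?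

A: For the energies, the level is ωB97M-V/def2-TZVP//B3LYP-D3(BJ)/def2-SVP in the gas phase and the energies are given in electronic energy, unless something else is named; a barrier is counted from the reactant at its lowest located minimum.

B: What is the bare figure?

A: The calculation finds a barrier in electronic energy above the reactant at its lowest located minimum at ωB97M-V/def2-TZVP//B3LYP-D3(BJ)/def2-SVP in the gas phase that comes to 49.3 kcal/mol.

B: Now add the zero-point term.

A: The step then shows a barrier in electronic energy with zero-point energy above the reactant at its lowest located minimum at ωB97M-V/def2-TZVP//B3LYP-D3(BJ)/def2-SVP in the gas phase that comes to 48.1 kcal/mol.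

B: And the next kind?

A: For that kind of energy the step has a barrier in enthalpy above the reactant at its lowest located minimum at ωB97M-V/def2-TZVP//B3LYP-D3(BJ)/def2-SVP in the gas phase that comes to 47.8 kcal/mol.

B: Before we go on, what exactly is the free energy of activation?

A: It is the gap between the transition state and the reactant that enters the rate constant in transition-state theory.

B: And its value for this step, with all modes treated as harmonic?

A: The harmonic treatment yields a barrier in free energy (harmonic, 1 atm) above the reactant at its lowest located minimum at ωB97M-V/def2-TZVP//B3LYP-D3(BJ)/def2-SVP in the gas phase that comes to 49.3 kcal/mol.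

B: What about the low modes?

A: Grimme's treatment of them yields a barrier in free energy (low modes after Grimme, 1 atm) above the reactant at its lowest located minimum at ωB97M-V/def2-TZVP//B3LYP-D3(BJ)/def2-SVP in the gas phase that comes to 48.8 kcal/mol.

B: That leaves the standard state. What happens on the molar scale?

A: The harmonic treatment there has a barrier in free energy (harmonic, 1 M) above the reactant at its lowest located minimum at ωB97M-V/def2-TZVP//B3LYP-D3(BJ)/def2-SVP in the gas phase that comes to 49.3 kcal/mol. The low-mode treatment has a barrier in free energy (low modes after Grimme, 1 M) above the reactant at its lowest located minimum at ωB97M-V/def2-TZVP//B3LYP-D3(BJ)/def2-SVP in the gas phase that comes to 48.8 kcal/mol.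

B: Where does the step lead, once Si3 has arrived on C5?

A: The step has a reaction energy in electronic energy between the minima at the two ends of the path at B3LYP-D3(BJ)/def2-SVP in the gas phase that comes to 3.4 kcal/mol. The step has a reaction energy in electronic energy between the minima at the two ends of the path at ωB97M-V/def2-TZVP//B3LYP-D3(BJ)/def2-SVP in the gas phase that comes to 3.0 kcal/mol.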